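How do two hydrogens get from the alcohol onto the carbon-nitrogen double bond, and what does that cost?

Good question; let us begin with the drawings and go slowly. In `C/[N:4]=[CH:9]\C` the double bond runs between C9 and N4. N4 carries a methyl group, and C9 carries a methyl group and one hydrogen. In `O[CH2:3][CH3:1]` C3 carries the hydroxyl group and two hydrogens, one of them H3. Its neighbour C1 is the methyl carbon, and H1 is one of its three hydrogens.

Now write the whole change down: `C/[N:4]=[CH:9]\C.O[CH2:3][CH3:1]>>O[CH:3]=[CH2:1].C[NH:4][CH2:9]C`. Read the two sides against each other, atom by atom. H3 has moved from C3 to C9, and H1 has moved from C1 to N4. That gives four bonds to hydrogen to watch: H3-C9 and H1-N4 form, C3-H3 and C1-H1 break. Between the heavy atoms, C9-N4 drops to a single bond and C3-C1 rises to a double bond. The hydroxyl group and the methyl groups on N4 and C9 stay where they are in the drawing. Follow the atoms round and you pass C3, H3, C9, N4, H1 and C1: the reacting atoms form a ring of six atoms at the transition state.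

We need two conventions for the walk along the path. Barriers are counted from the complex of the two partners; unless something else is named they are given in electronic energy, in the gas phase, at B3LYP-D3(BJ)/def2-SVP. The bond orders are of Wiberg's kind, in the IAO basis.

Now take the two hydrogens, H3 and H1, with the atoms they leave and the atoms they reach. 2% into the stretch of the path in which the bonds change, the electronic energy at B3LYP-D3(BJ)/def2-SVP in the gas phase stands at 17.0 kcal/mol above the complex of the two partners; H3-C9 is 1.90 Å long (bond order 0.05), H1-N4 is 1.80 Å long (0.06), C3-H3 is 1.10 Å long (0.90), C1-H1 is 1.09 Å long (0.89).

How high is the barrier? The calculation comes to a barrier of 48.9 kcal/mol in electronic energy above the complex of the two partners at B3LYP-D3(BJ)/def2-SVP in the gas phase. Beside it stands a barrier of 55.7 kcal/mol in electronic energy above the complex of the two partners at ωB97M-V/def2-TZVP//B3LYP-D3(BJ)/def2-SVP in the gas phase.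

Where does the transition state lie? The transition state comes at 53% of the stretch of the path in which the bonds change. Judged by how far the bond changes have come, the transition state is central.

Do the two bonds that break, C3-H3 and C1-H1, change together or one after the other? Along the path C3-H3 and C1-H1 change together. And how do those two stand at the top? At the transition state, C3-H3 and C1-H1 are about equally far along. What about the two bonds that form, H3-C9 and H1-N4, at that same point? H3-C9 and H1-N4 are about equally far along at the transition state. Seen as a whole, along the path the bonds change in one stage.

Now go back to H3 and H1, on the other side of the summit. 98% into the stretch of the path in which the bonds change, the electronic energy at B3LYP-D3(BJ)/def2-SVP in the gas phase stands at 24.2 kcal/mol above the complex of the two partners; H3-C9 is 1.10 Å long (bond order 0.88), H1-N4 is 1.03 Å long (0.85), C3-H3 is 1.85 Å long (0.06), C1-H1 is 1.87 Å long (0.06). At 98% of that stretch the path is not yet at its end: the energy there lies 18.4 kcal/mol above the minimum at the product end of the path. The calculation gives a reaction energy of 5.8 kcal/mol in electronic energy between the minima at the two ends of the path at B3LYP-D3(BJ)/def2-SVP in the gas phase.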